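In `O=c1o[cH:1][cH:2][c:8](C(F)(F)F)[cH:5]1.CC(=O)[C:6]#[CH:7]>>CC(=O)[C:6]1=[CH:7][C@H:1]2OC(=O)[C@@H:5]1[C:8](C(F)(F)F)=[CH:2]2` the bonds to be made are C5-C6 and C1-C7, and the bonds that change order are C8-C2, C5-C8, C2-C1 and C6-C7. As drawn, from left to right, this step is a Diels-Alder reaction of a 2-pyrone with an alkyne.

The pyrone is a six-membered ring of five carbon atoms and one oxygen atom. The ring oxygen is bonded to C1 and to the carbonyl carbon of the lactone, and that carbonyl carbon is bonded in turn to C5. Along the remaining arc the ring runs C1, C2, C8, C5. C1, C2 and C5 each bear a hydrogen, and C8 bears the trifluoromethyl group. The two carbons that receive new bonds are the ends of that arc: C1 beside the ring oxygen, and C5 beside the carbonyl carbon. C8, which bears the trifluoromethyl group, is thus directly bonded to C5 and one atom removed from C1.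

The alkyne has a hydrogen on C7 and the acetyl group on C6. C6, with its acetyl group, bonds to C5, and C7, with its hydrogen, bonds to C1. Within the pyrone, C5-C8 and C2-C1 drop to single bonds and C8-C2 rises to a double bond, while C6-C7 passes from a triple bond to a double bond.

The product is bicyclic. Its new six-membered carbon ring runs C1, C7, C6, C5, C8, C2, and C1 and C5 are bridgeheads, each bearing a hydrogen and linked also through the oxygen and carbonyl carbon of the lactone.

Barriers from the separated molecules, in electronic energy, in the gas phase, on geometries optimised at B3LYP-D3(BJ)/def2-SVP. This step's barrier is 14.1 kcal/mol at B3LYP-D3(BJ)/def2-SVP and 18.8 kcal/mol at ωB97M-V/def2-TZVP: it moves by +4.7 kcal/mol. The 30 steps of its class computed alike show +4.7 kcal/mol in the median for that change, eight of ten between +4.1 kcal/mol and +7.1 kcal/mol: this step lies inside that span. In eight of ten or more of these steps the class's median, added to the barrier at B3LYP-D3(BJ)/def2-SVP, gave the barrier at ωB97M-V/def2-TZVP to within 2.4 kcal/mol: on a next step of the class computed alike allow for that much. For this step too the sum came within the allowance: 18.8 kcal/mol, 0.0 kcal/mol from its barrier at ωB97M-V/def2-TZVP; without the median added the miss is 4.7 kcal/mol; this step is itself among the 30 steps counted.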